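Which groups sit at the reacting atoms of `[CH:9]#[N+:7][CH2-:5].COc1cccc([C:1]#[CH:3])c1>>COc1cccc([C:1]2=[CH:3][CH2:5][N:7]=[CH:9]2)c1`? In `[CH:9]#[N+:7][CH2-:5]`, the chain runs from C9 through N7 to C5. C9 bears one hydrogen and C5 bears two. N7 carries a formal positive charge and C5 a formal negative charge. In `[CH:3]#[C:1]c1cccc(OC)c1`, the terminal alkyne carbon C3 bears one hydrogen. C1 bears a benzene ring, and a methoxy group stands meta to C1 on that ring.

As drawn, from left to right, this step is a 1,3-dipolar cycloaddition of a nitrile ylide to an alkyne.

What stands on the other side? The product `COc1cccc([C:1]2=[CH:3][CH2:5][N:7]=[CH:9]2)c1` is a single molecule with no formal charges. It contains a five-membered ring of four carbons and one nitrogen: C1, C3, C5, N7 and C9. The methoxy-substituted benzene ring is attached to C1. C3 and C9 each bear one hydrogen, and C5 bears two.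

Which bonds are new? Two bonds form, C9-C1 and C5-C3, and the drawing shows none that breaks.

Which drawn multiple bonds differ between the two sides? C1-C3, a triple bond in the alkyne, is a double bond in the ring. The link between the nitrogen and C9 is triple in the ylide and double in the ring.

One set of geometries, optimised at B3LYP-D3(BJ)/def2-SVP, serves both levels; reaction energies are differences between the separate, relaxed molecules of the two sides; the energies are electronic, in the gas phase.

The reaction energy of this step is -86.0 kcal/mol at B3LYP/def2-SVP, -91.8 kcal/mol at B3LYP-D3(BJ)/def2-SVP; the shift is -5.8 kcal/mol.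

Among the 296 steps counted for this class, the same change of level shifts the reaction energy by -7.3 kcal/mol in the median, by -9.4 kcal/mol to -5.8 kcal/mol in eight of ten; this step is among those counted and lies at the upper end of that span.

With a further step of this class in hand, the class's rule gives that step's reaction energy at B3LYP-D3(BJ)/def2-SVP as the one at B3LYP/def2-SVP less 7.3 kcal/mol; 2.1 kcal/mol is the margin, as far as that span reaches from the median; that margin is on the change of level alone.

Applied to this step, the rule turns -86.0 kcal/mol into -93.3 kcal/mol (less 7.3 kcal/mol), against -91.8 kcal/mol at B3LYP-D3(BJ)/def2-SVP, 1.5 kcal/mol away, inside the margin.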